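`C/[N:2]=[CH:4]/[N-:6][N+:1]#[C:5]c1cccc(F)c1`

We have one bond to make, C5-N2, and none to break in the drawing on the board: `C/[N:2]=[CH:4]/[N-:6][N+:1]#[C:5]c1cccc(F)c1>>C[n:2]1[cH:4][n:6][n:1][c:5]1-c1cccc(F)c1`. The step drawn here, read from left to right, is a ring closure of an N-imidoyl nitrile imine to a 4H-1,2,4-triazole.

Let us read the reactant atom by atom, from the methyl end of the chain. The methyl group stands on N2, N2 is double-bonded to C4, C4 carries one hydrogen and is joined by a single bond to N6, N6 is joined to N1, and N1 is triple-bonded to C5, which bears the fluorophenyl ring. The formal charges stand side by side: minus on N6, plus on N1. Joining N2 to C5 closes the chain on itself. To the right of the arrow we see a five-membered ring, with the methyl group on one nitrogen and the fluorophenyl ring on the neighbouring carbon. On the left C4-N2 is drawn double, N6-C4 single and C5-N1 triple; on the right each of these stands in the ring, and neither formal charge remains. N6 and N1 stay joined on both sides. The methyl group and the fluorine are drawn alike in both structures.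

Our eyes stay on C5 and N2 as we move from the reactant end toward the product end. Throughout, the setting, unless another is named: electronic energy, B3LYP-D3(BJ)/def2-SVP, the gas phase, with a barrier measured from the minimum at the reactant end of the path. The bond orders are of Wiberg's kind, in the IAO basis and the charges are IAO charges.

We start with the gap between C5 and N2: the point at 1% of the stretch of the path in which the bonds change has an electronic energy at B3LYP-D3(BJ)/def2-SVP in the gas phase of 5.2 kcal/mol above the minimum at the reactant end of the path, with 2.62 Å for C5-N2 (bond order 0.12).

Where does the transition state lie? The transition state comes at 17% of the stretch of the path in which the bonds change. How high is the barrier there? We find a barrier that comes to 5.9 kcal/mol above the minimum at the reactant end of the path, in electronic energy at B3LYP-D3(BJ)/def2-SVP in the gas phase. Beside it the calculation places a barrier that comes to 4.6 kcal/mol above the minimum at the reactant end of the path, in electronic energy at ωB97M-V/def2-TZVP//B3LYP-D3(BJ)/def2-SVP in the gas phase.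

How far has the bond change come at that saddle point? Judged by how far the bond change has come at the transition state, 12% (under 40% early, over 60% late), the transition state is early; the per cent of the stretch says where it lies on the way, which is another measure. At what point of the stretch is C5-N2 midway through its change? C5-N2 reaches half of its change at 56% of the stretch of the path in which the bonds change. The path has a single stage.

Now back to C5 and N2, at the other side of the stretch: the point at 97% of the stretch of the path in which the bonds change has an electronic energy at B3LYP-D3(BJ)/def2-SVP in the gas phase of 36.0 kcal/mol below the minimum at the reactant end of the path, with 1.48 Å for C5-N2 (bond order 1.12). The point at 97% of that stretch is not the path's end: its energy stands 16.5 kcal/mol above the minimum at the product end of the path. The calculation gives a reaction energy that comes to -52.5 kcal/mol between the minima at the two ends of the path, in electronic energy at B3LYP-D3(BJ)/def2-SVP in the gas phase. With the geometries unchanged, a better level, ωB97M-V/def2-TZVP, gives this step a reaction energy of -61.1 kcal/mol.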